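`COC(=O)[c:9]1[n:6][n:4][cH:5][n:8][n:10]1.C[C:3]#[C:2]Br`

Two bonds have to be made, C9-C3 and C5-C2, and none is broken outright: `COC(=O)[c:9]1[n:6][n:4][cH:5][n:8][n:10]1.C[C:3]#[C:2]Br>>COC(=O)[C@:9]12[N:6]=[N:4][C@H:5]([N:8]=[N:10]1)[C:2](Br)=[C:3]2C`. The step drawn here, read from left to right, is a Diels-Alder reaction of an azine with an alkyne. The azine `COC(=O)[c:9]1[n:6][n:4][cH:5][n:8][n:10]1` is a six-membered ring of four nitrogens and two carbons, running C9, N6, N4, C5, N8, N10 and back to C9. C9 and C5 stand opposite each other in that ring; C9 carries the methyl ester group and C5 carries a hydrogen. The alkyne `C[C:3]#[C:2]Br` has its triple bond between C3 and C2, with a methyl group on C3 and a bromine on C2. As drawn, the methyl-bearing C3 is the carbon that bonds to the ester-bearing C9, and the bromine-bearing C2 is the carbon that bonds to C5. Inside the azine ring, C9-N6, C9-N10, N4-C5 and N8-C5 each drop to a single bond, while N6-N4 and N10-N8 each rise to a double bond. The triple bond C3-C2 becomes a double bond. New in `COC(=O)[C@:9]12[N:6]=[N:4][C@H:5]([N:8]=[N:10]1)[C:2](Br)=[C:3]2C` is a bridged cage, with C9 and C5 linked by three two-atom bridges: N6-N4, N10-N8 and C3-C2. C9 now bears the ester group, N6, N10 and C3, and C5 bears its hydrogen, N4, N8 and C2. In this class two molecules meet at the saddle point; level, geometries and harmonic frequencies: B3LYP-D3(BJ)/def2-SVP; ideal gases, 298.15 K, 1 atm each; barriers count from the separated molecules. To the electronic barrier are added the changes in zero-point energy and thermal enthalpy and the entropy term, which is minus the temperature times the change in entropy. This step shows 11.7 kcal/mol as electronic barrier and 26.0 kcal/mol in free energy, hence a correction of +14.3 kcal/mol. At the saddle point the two partners travel and tumble as one body; the free motion that is lost shows in the entropy term, +13.9 kcal/mol by itself. Four in five corrections among 182 counted steps of this class fall between +12.5 kcal/mol and +16.4 kcal/mol; the median is +14.5 kcal/mol; the step told here lies inside that range. With only the electronic barrier of a further step in hand: add 14.5 kcal/mol, keep 2.0 kcal/mol as margin; at least four of five counted steps lay inside. This step's own sum, 26.2 kcal/mol, misses the computed 26.0 kcal/mol by 0.2 kcal/mol: inside the margin.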